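`C[CH:5]=[O:2].[H]/N=[CH:4]\[OH:8]`

Groups on the reacting atoms, as drawn: the aldehyde has a methyl group and a hydrogen on its carbonyl carbon C5, whose double bond goes to O2. In the other molecule, carbon C4 bears a hydrogen, the hydroxyl oxygen O8 and a double bond to a nitrogen, and that nitrogen carries a hydrogen of its own. The reaction is `C[CH:5]=[O:2].[H]/N=[CH:4]\[OH:8]>>[H]/N=[CH:4]\[O:2][CH:5](C)[OH:8]`. What changes in this step is this: two carbon-oxygen bonds form, a carbon-oxygen bond breaks and a carbon-oxygen double bond becomes a single bond; the class of this step holds steps that start from two molecules, taken from a public data set and computed anew, that share one pattern of such changes with it. For the class it counts which bonds change and which of them share an atom, nothing else in the molecules; no member has more than 10 non-hydrogen atoms. Both reacting carbons are joined to an oxygen at the start, and each picks up the oxygen of the other molecule. C5-O8 forms, a new bond from the aldehyde carbon to the hydroxyl oxygen. C4-O2 forms, a new bond from C4 to the aldehyde oxygen. C4-O8 breaks, so O8 leaves C4 and takes its hydrogen along to C5. C5-O2 drops to a single bond. At the saddle point the reacting atoms C4, O2, C5 and O8 form a ring of four atoms. New in the product: O2 links C4 and C5, C5 bears the methyl group, a hydrogen, O2 and the hydroxyl group of O8, and C4 bears a hydrogen, O2 and its double bond to nitrogen. Both barriers are electronic energies in the gas phase, counted from the separated molecules, on geometries from B3LYP-D3(BJ)/def2-SVP. The barrier of this step: 52.3 kcal/mol at M06-2X/def2-TZVP; 51.0 kcal/mol at ωB97M-V/def2-TZVP; the move, -1.3 kcal/mol. Among the 102 steps of its class computed alike the median move is -2.1 kcal/mol; between -3.4 kcal/mol and -1.1 kcal/mol lie eight of ten: this step lies inside that span. With the median of the class added, the barrier at M06-2X/def2-TZVP met the one at ωB97M-V/def2-TZVP within 1.3 kcal/mol in eight of ten or more of the counted steps; the same sum and allowance serve for a next step computed alike. With nothing added this step's barriers at M06-2X/def2-TZVP and at ωB97M-V/def2-TZVP lie 1.3 kcal/mol apart; the sum with the median, 50.2 kcal/mol, is 0.8 kcal/mol off, within the allowance. This step is one of the 102 steps counted.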